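Take the step `[CH:3]#[N+:1][NH-:6].C[C:9](c1ccoc1)=[O:5]>>C[C@:9]1(c2ccoc2)[NH:6][N:1]=[CH:3][O:5]1` and read off what sits at the reacting atoms. In the smaller partner, C3 at one end carries a single hydrogen and N6 at the other end carries a single hydrogen as well; in the other partner, the carbonyl carbon C9 bears a methyl group and a furan ring, joined through a ring carbon that has no bond to the ring oxygen.

The step drawn here, read from left to right, is a 1,3-dipolar cycloaddition of a nitrile imine to a carbonyl group.

What are the two molecules on the left? The first, `[CH:3]#[N+:1][NH-:6]`, is a chain of three heavy atoms, C3, N1 and N6, with a triple bond between C3 and N1, a formal plus charge on N1 and a formal minus charge on N6. Beside it stands the ketone `C[C:9](c1ccoc1)=[O:5]`, with its double bond between C9 and O5. And on the right? You find one molecule, `C[C@:9]1(c2ccoc2)[NH:6][N:1]=[CH:3][O:5]1`, and it has no formal charges. Its five-membered ring runs through O5, C3, N1, N6 and C9. Which bonds are new? C3-O5 forms, and N6-C9 forms. Which are gone? No link between two atoms is lost as drawn: C3-N1 is a double bond on the product side, and O5-C9 drops to a single bond. C9 is drawn as a stereocentre on the product side, in one of its two mirror forms.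

Geometries, harmonic frequencies and energies are all computed at B3LYP-D3(BJ)/def2-SVP in the gas phase; the class is one in which two molecules become one; each reaction energy is the difference between the separate, relaxed molecules of the two sides: what the product side has, less what the reactant side has; free energies are for ideal gases at 298.15 K, each species at 1 atm. A correction of +18.2 kcal/mol leads from this step's reaction energy of -44.5 kcal/mol in electronic energy to -26.3 kcal/mol in free energy. By itself the entropy term is +14.3 kcal/mol: of two molecules' translation and rotation only one molecule's is left in the product; zero-point energy and thermal enthalpy make up the other +3.9 kcal/mol of the correction. Class aside, over 22,021 computed steps in which two molecules become one, none larger than 28 non-hydrogen atoms, the median correction is +18.1 kcal/mol, four in five from +16.1 kcal/mol to +19.7 kcal/mol; without a class to go by, the estimate is the electronic reaction energy plus 18.1 kcal/mol, give or take 2.0 kcal/mol. That count is mostly of cycloadditions, though, and a whole class of any kind can lie outside its margin, often at about 15 kcal/mol. For the 67 steps counted in this class alone the correction has a median of +19.0 kcal/mol and spans +17.7 kcal/mol to +20.1 kcal/mol in four cases of five; this step lies inside that range. On a further step of the class the estimate of the reaction energy in free energy is its electronic reaction energy plus 19.0 kcal/mol, give or take 1.3 kcal/mol (how far that range reaches from its median); a margin here is on the correction alone, not on the reaction energy's own accuracy. Here the rule by the count of molecules yields -26.4 kcal/mol and the calculation -26.3 kcal/mol: a gap of 0.1 kcal/mol, inside that rule's margin of 2.0 kcal/mol. The class's rule on this step: -44.5 kcal/mol plus 19.0 kcal/mol gives -25.5 kcal/mol, 0.8 kcal/mol from the computed -26.3 kcal/mol, inside the class's margin of 1.3 kcal/mol; on this step the rule by the count of molecules is the closer of the two.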